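`Clc1cccc(-c2ccc[c:5]([N:2]=[N+:8]=[N-:7])[n:9]2)c1`

Someone who sees only the structures starts from the azide chain on C5, next to the ring nitrogen N9, in `Clc1cccc(-c2ccc[c:5]([N:2]=[N+:8]=[N-:7])[n:9]2)c1>>Clc1cccc(-c2ccc[c:5]3[n:2][n:8][n:7][n:9]23)c1`. As drawn, from left to right, this step is an azide-tetrazole ring closure. In the azide chain, N2 sits on C5, N8 is the central nitrogen and N7 is the terminal one. The new bond is N9-N7, and nothing is drawn as breaking. The product carries a five-membered ring fused to the pyridine ring, and the chlorophenyl group stands on the ring carbon on the other side of N9.

The forecaster pictured the lone pair of N9 attacking N7 while the azide bends. The forecaster judged that the chlorophenyl group would dull N9 slightly and would nudge the barrier up a little. The forecaster mistakenly thought that the aryl ring would stand too far from N7 to interfere; that ring sits on a carbon next to N9, close to the incoming N7. The forecaster expected the lowest reactant minimum to be the rotamer with the azide turned away from N9, and it reasoned that part of the barrier should be that rotation plus the bending of the azide. The forecaster assumed that the closure would be facile, and it inferred its figure for the barrier from that. The forecaster reasoned that the N9-N7 distance at the transition state should lie midway between the nonbonded contact in the syn rotamer and the finished ring bond. The azide should by then be noticeably bent. The forecaster concluded that the transition state would be central, with the new bond about midway formed and the new ring not yet established.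

The energies come next. The level is PBE0-D3(BJ)/def2-TZVP//B3LYP-D3(BJ)/def2-SVP in the gas phase and the energies are given in electronic energy, unless something else is named; a barrier is counted from the reactant at its lowest located minimum. The path has a single stage. The climb to the saddle point comes out as a barrier of 19.8 kcal/mol in electronic energy above the reactant at its lowest located minimum at PBE0-D3(BJ)/def2-TZVP//B3LYP-D3(BJ)/def2-SVP in the gas phase. The blind forecast of 19.0 kcal/mol for the barrier in electronic energy above the reactant at its lowest located minimum at PBE0-D3(BJ)/def2-TZVP//B3LYP-D3(BJ)/def2-SVP in the gas phase was 0.8 kcal/mol too low, which counts as a hit. Beyond the saddle point, the closed ring stands at a -2.4 kcal/mol reaction energy in electronic energy between the separate, relaxed molecules of the two sides at PBE0-D3(BJ)/def2-TZVP//B3LYP-D3(BJ)/def2-SVP in the gas phase.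

The geometry of the new bond is the next question. The optimised saddle point has an N9-N7 distance of 1.96 Å at the transition state. The forecast of 2.00 Å for N9-N7 was 0.04 Å too long, which counts as a hit. Ring closure leaves an N9-N7 distance of 1.36 Å at the product end of the path.

Bond orders and charges describe the same structure. By bond order is meant the Wiberg bond order in the IAO basis, by charge the IAO charge, at B3LYP-D3(BJ)/def2-SVP. At the saddle point the calculation finds a bond order of 0.47 for N9-N7 at the transition state, a bond order of 1.18 for C5-N2 and a bond order of 2.06 for N8-N7. N9-N7 has covered 39% of the way to its product bond order. For the ring nitrogen the path shows a charge of -0.33 e on N9 at the reactant end of the path and a charge of -0.19 e on N9 at the transition state. For the azide terminus it shows a charge of -0.13 e on N7 at the reactant end of the path and a charge of -0.09 e on N7 at the transition state.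

That leaves the position of the transition state on the path: the blind forecast that the transition state would be central does not hold: the transition state is early.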